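I keep seeing several barriers quoted for one saddle point: which number is the barrier of this step?

Let us begin with the reaction as drawn, `C[C:2](=[O:4])/[CH:3]=[CH:6]\[O:5][SiH:7](C)C>>C/[C:2]([O:4][SiH:7](C)C)=[CH:3]/[CH:6]=[O:5]`: the bond O4-Si7 forms and the bond O5-Si7 breaks. The silicon moves between the two oxygens, and the chain that links them has to rewrite its bonds as well. C2-C3 rises to a double bond and C6-O5 rises to a double bond, while O4-C2 drops to a single bond and C3-C6 drops to a single bond.

As drawn, from left to right, this step is a 1,5-shift of a silyl group between the two oxygens of a silyl enol ether of a 1,3-dicarbonyl compound.

Now to your question, which comes apart into smaller ones. How high does the saddle point stand above the reactant end of the path? Does that height stay put when the kind of energy changes? Which way does each correction go, and how far?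

The level is ωB97M-V/def2-TZVP//B3LYP-D3(BJ)/def2-SVP in the gas phase and the energies are given in electronic energy, unless something else is named; a barrier is counted from the minimum at the reactant end of the path. That convention gives the step a barrier of 7.9 kcal/mol in electronic energy above the minimum at the reactant end of the path at ωB97M-V/def2-TZVP//B3LYP-D3(BJ)/def2-SVP in the gas phase. All the numbers that come next belong to that same saddle point, and each is correct for the kind of energy it names.

The next kind on the ladder brings in zero-point energy, and here the step has a barrier of 8.0 kcal/mol in electronic energy with zero-point energy above the minimum at the reactant end of the path at ωB97M-V/def2-TZVP//B3LYP-D3(BJ)/def2-SVP in the gas phase. As for the shift, going from electronic energy to electronic energy with zero-point energy at B3LYP-D3(BJ)/def2-SVP in the gas phase moves the barrier, counted from the minimum at the reactant end of the path, by 0.2 kcal/mol, which counts as about the same. Enthalpy comes next, and the step has a barrier of 7.2 kcal/mol in enthalpy above the minimum at the reactant end of the path at ωB97M-V/def2-TZVP//B3LYP-D3(BJ)/def2-SVP in the gas phase. Here, going from electronic energy to enthalpy at B3LYP-D3(BJ)/def2-SVP in the gas phase moves the barrier, counted from the minimum at the reactant end of the path, by 0.6 kcal/mol, which counts as about the same.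

Now the free energy. The free energy of activation is the difference in Gibbs free energy between the saddle point and the reactant minimum, the quantity that enters the rate constant in transition state theory. With the harmonic treatment, the step has a barrier of 9.8 kcal/mol in free energy (harmonic, 1 atm) above the minimum at the reactant end of the path at ωB97M-V/def2-TZVP//B3LYP-D3(BJ)/def2-SVP in the gas phase. Along that route, going from electronic energy to free energy (harmonic, 1 atm) at B3LYP-D3(BJ)/def2-SVP in the gas phase raises the barrier, counted from the minimum at the reactant end of the path, by 1.9 kcal/mol.

The low modes can be handled another way, and the step then has a barrier of 9.2 kcal/mol in free energy (low modes after Grimme, 1 atm) above the minimum at the reactant end of the path at ωB97M-V/def2-TZVP//B3LYP-D3(BJ)/def2-SVP in the gas phase. For that treatment, going from electronic energy to free energy (low modes after Grimme, 1 atm) at B3LYP-D3(BJ)/def2-SVP in the gas phase raises the barrier, counted from the minimum at the reactant end of the path, by 1.3 kcal/mol.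

The last choice on the ladder is the standard state. The harmonic treatment then gives a barrier of 9.8 kcal/mol in free energy (harmonic, 1 M) above the minimum at the reactant end of the path at ωB97M-V/def2-TZVP//B3LYP-D3(BJ)/def2-SVP in the gas phase. The other treatment of the low modes gives a barrier of 9.2 kcal/mol in free energy (low modes after Grimme, 1 M) above the minimum at the reactant end of the path at ωB97M-V/def2-TZVP//B3LYP-D3(BJ)/def2-SVP in the gas phase.

Where does the step lead?

The step has a reaction energy in electronic energy between the minima at the two ends of the path at ωB97M-V/def2-TZVP//B3LYP-D3(BJ)/def2-SVP in the gas phase that comes to 0.9 kcal/mol. It shows a reaction energy in electronic energy between the minima at the two ends of the path at B3LYP-D3(BJ)/def2-SVP in the gas phase that comes to 0.0 kcal/mol.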